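`CC(C)O[C:7]1=[CH:5][C@H:3]2O[C@@H:6]1[CH:2]=[CH:4]2`

The bonds to account for are C3-C5, C6-C7, C3-C4, C2-C6, C7-C5 and C4-C2, all of them labelled in the reaction as drawn: `CC(C)O[C:7]1=[CH:5][C@H:3]2O[C@@H:6]1[CH:2]=[CH:4]2>>CC(C)O[C:7]#[CH:5].o1[cH:3][cH:4][cH:2][cH:6]1`. The step drawn here, read from left to right, is a retro-Diels-Alder loss of an alkyne from a 7-oxanorbornadiene to a furan.

The reactant `CC(C)O[C:7]1=[CH:5][C@@H:3]2[CH:4]=[CH:2][C@H:6]1O2` is a bicycle. The carbons C3, C5, C7, C6, C2 and C4 make up a six-membered ring, and one oxygen atom bridges across that ring from C3 to C6. C3 and C6 are the two bridgehead carbons, and each bears one hydrogen and the bridging oxygen. Two carbon-carbon double bonds link the bridgeheads by separate routes: C7-C5 on one side and C4-C2 on the other. The skeleton has one substituent: C7 bears an isopropoxy group through its oxygen. C5 bears one hydrogen, and C2 and C4 each bear one hydrogen. The ring bonds C3-C5 and C6-C7 are single bonds that tie the substituted alkene to the bridgeheads.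

Two bonds break, C3-C5 and C6-C7, and no bond forms between atoms that were apart. In the same step C7-C5 rises to a triple bond, C3-C4 rises to a double bond, C2-C6 rises to a double bond, and C4-C2 drops to a single bond. The bridging oxygen keeps its bonds to C3 and C6.

Two molecules come out. `[CH:5]#[C:7]OC(C)C` is the alkyne, with the isopropoxy group on C7 and one hydrogen on C5 at the ends of the new triple bond. `[cH:2]1[cH:4][cH:3]o[cH:6]1` is furan, a five-membered ring of the oxygen with C3, C4, C2 and C6, each of these carbons bearing one hydrogen.

On geometries from B3LYP-D3(BJ)/def2-SVP throughout: electronic energies in the gas phase, with barriers from the reactant at its lowest located minimum. +4.3 kcal/mol: by so much this step's barrier moves from M06-2X/def2-TZVP, 44.3 kcal/mol, to ωB97M-V/def2-TZVP, 48.6 kcal/mol. Among the 193 steps of its class computed alike the median move is +3.8 kcal/mol; between +3.3 kcal/mol and +4.4 kcal/mol lie eight of ten: this step lies inside that span. The barrier at M06-2X/def2-TZVP with the class's median added came within 0.6 kcal/mol of the barrier at ωB97M-V/def2-TZVP in eight of ten or more of these steps: allow for as much on a next step of the class. For this step the sum is 48.1 kcal/mol and the barrier at ωB97M-V/def2-TZVP 48.6 kcal/mol: 0.5 kcal/mol apart, within the allowance; without the median added the miss is 4.3 kcal/mol; this step is one of the 193 steps counted.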